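Which bonds have to be made and broken in `C[C:2]#[N+:8][CH2-:5].C[C:3](C)=[N:4]CC#N>>C[C:2]1=[N:8][CH2:5][N:4](CC#N)[C:3]1(C)C`, and what does each side of the step look like?

C2-C3 and C5-N4 are the two bonds that have to be made, and neither exists on the left-hand side. The step drawn here, read from left to right, is a 1,3-dipolar cycloaddition of a nitrile ylide to an imine.

Take the left-hand side one molecule at a time. The nitrile ylide is a chain of four heavy atoms: a methyl group on C2, C2 triple-bonded to N8, and N8 bonded to the methylene end, C5. N8 carries the formal positive charge and C5 the formal negative one. The imine has its double bond between C3 and N4; C3 bears two methyl groups, and N4 bears a cyanomethyl group.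

On the right stands one neutral molecule, `C[C:2]1=[N:8][CH2:5][N:4](CC#N)[C:3]1(C)C`, with a five-membered ring made of C2, N8, C5, N4 and C3. C2-C3 is a new bond on one side of that ring, and C5-N4 is a new bond on the other. Nothing breaks outright. C3-N4 drops to a single bond, which leaves C3 a quaternary carbon and N4 a tertiary amine nitrogen. The triple bond between C2 and N8 appears on the right as the ring's one double bond. C5 is now a ring methylene bonded to two nitrogens, and the formal charges are gone.

The geometries, the harmonic frequencies and the energies all come from one level, B3LYP-D3(BJ)/def2-SVP in the gas phase; in this class two molecules become one; the two reaction energies told here are taken between the separate, relaxed molecules of the two sides, as the product side's energy less the reactant side's; each species counts as an ideal gas at 1 atm, 298.15 K. A correction of +20.4 kcal/mol leads from this step's reaction energy of -62.6 kcal/mol in electronic energy to -42.2 kcal/mol in free energy. By itself the entropy term is +16.2 kcal/mol: of two molecules' translation and rotation only one molecule's is left in the product; zero-point energy and thermal enthalpy make up the other +4.2 kcal/mol of the correction. Whatever the class, over 22,021 computed steps in which two molecules become one, the largest with 28 non-hydrogen atoms, the corrections centre on a median of +18.1 kcal/mol, with four in five between +16.1 kcal/mol and +19.7 kcal/mol; so a step of no known class is estimated by its electronic reaction energy plus 18.1 kcal/mol, with 2.0 kcal/mol as the margin. The margin is too narrow for some kinds of joining, though, whose correction is only about 15 kcal/mol. +19.3 kcal/mol is the median correction of 45 counted steps of this one class; four in five of them lie from +18.7 kcal/mol to +20.1 kcal/mol; this step lies over that range. The reaction energy in free energy of a further step of this class is estimated by its electronic reaction energy plus 19.3 kcal/mol, the margin being 0.8 kcal/mol (how far that range reaches from its median); what the margin covers is the correction's spread, not the error of a reaction energy. For this step the coarser estimate is -44.5 kcal/mol, the computed value -42.2 kcal/mol: 2.3 kcal/mol away, outside the coarser rule's margin of 2.0 kcal/mol. The class's rule, worked likewise: -62.6 kcal/mol plus 19.3 kcal/mol gives -43.3 kcal/mol, 1.1 kcal/mol from the computed -42.2 kcal/mol, outside the class's margin of 0.8 kcal/mol; on this step the class's rule is the closer of the two.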